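Let us start with what the forecaster could see: the structures, the bonds that change, the level and the medium. It saw no number of the calculation, no length, no energy and no charge. We put on the board what it had in front of it, `C[C@@H]1[C@@H](CO)[C@@H:2]2[N:9]=[N:3][C@@:4]1(C)[N:1]=[N:7]2>>C[C@@H]1[C@@H](CO)[CH:2]=[N:9][N:3]=[C:4]1C.[N:7]#[N:1]`, and we read it slowly. As drawn, from left to right, this step is a retro-Diels-Alder loss of dinitrogen from the bicyclic adduct of an azine and an alkene.

We walk round the drawn cage atom by atom. C2 and C4 are the two bridgeheads, and three bridges span them. One bridge is a pair of carbons, the one next to C2 carrying the hydroxymethyl group and the one next to C4 carrying a methyl group. The second bridge is the nitrogen pair N9 and N3, joined by a double bond, with N9 on C2 and N3 on C4. The third is the nitrogen pair N1 and N7, also joined by a double bond, with N1 on C4 and N7 on C2. Any ring traced through two bridges has six atoms. C4 carries a methyl group of its own, while C2 carries a hydrogen.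

Two bonds break, C4-N1 and N7-C2, and that releases dinitrogen, in which N1-N7 rises to a triple bond. In the ring that stays behind, C4-N3 rises to a double bond, C2-N9 rises to a double bond and N9-N3 drops to a single bond. The ring that remains has six atoms.

Now the forecaster's reasoning. It reasoned that the great stability of the new triple bond would make the loss strongly exergonic. The forecaster concluded that the transition state should come early and that both bonds should be stretched well short of severed. It argued that a concerted stretch of both bonds should pass through no high-energy intermediate and that this should keep the barrier down. The forecaster judged that the two bonds would differ. It reasoned that the extra alkyl substitution at C4 should favour any partial positive or radical character there. The forecaster expected C4-N1 to be the longer bond at the transition state and N7-C2 to trail it slightly.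

With that on the board we turn to the calculation and stay with the two bonds that break. On the C4 side the calculation takes us from C4-N1 at 1.48 Å at the reactant end of the path to C4-N1 at 1.83 Å at the transition state. The forecast of 2.08 Å for C4-N1 was 0.25 Å too long. Across the cage at C2 we meet N7-C2 at 1.47 Å at the reactant end of the path and N7-C2 at 1.83 Å at the transition state. The forecast of 1.96 Å for N7-C2 was 0.13 Å too long, which counts as a hit. Set side by side on the board, C4-N1 at the transition state, 1.83 Å, and N7-C2, 1.83 Å, are about the same. We trace the path in both directions: the path has a single stage, and along the path C4-N1 and N7-C2 change together.

We need energies next. The level is B3LYP-D3(BJ)/def2-TZVP//B3LYP-D3(BJ)/def2-SVP in the gas phase and the energies are given in free energy (low modes after Grimme, 1 M), unless something else is named; a barrier is counted from the reactant at its lowest located minimum. Across the arrow the calculation has a -50.1 kcal/mol reaction energy in free energy (low modes after Grimme, 1 M) between the separate, relaxed molecules of the two sides at B3LYP-D3(BJ)/def2-TZVP//B3LYP-D3(BJ)/def2-SVP in the gas phase. The climb to the saddle point comes next, and we write it out for five levels. On the geometries optimised at B3LYP-D3(BJ)/def2-SVP, the saddle point's and those of the minima on both sides, the barrier in free energy (low modes after Grimme, 1 M) above the reactant at its lowest located minimum in the gas phase comes to 9.3 kcal/mol at B3LYP-D3(BJ)/def2-SVP, 10.6 kcal/mol at M06-2X/def2-TZVP, 12.0 kcal/mol at PBE0-D3(BJ)/def2-TZVP, 12.3 kcal/mol at ωB97X-D/6-311+G(d,p) and 7.7 kcal/mol at B3LYP-D3(BJ)/def2-TZVP. The blind forecast of 13.0 kcal/mol for the barrier in free energy (low modes after Grimme, 1 M) above the reactant at its lowest located minimum at B3LYP-D3(BJ)/def2-TZVP//B3LYP-D3(BJ)/def2-SVP in the gas phase was 5.3 kcal/mol too high.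

For the last question we need one more convention. By bond order is meant the Wiberg bond order in the IAO basis, by charge the IAO charge, at B3LYP-D3(BJ)/def2-SVP. The two breaking bonds come in with a bond order of 0.54 for C4-N1 at the transition state and a bond order of 0.55 for N7-C2. The bonds of the ring that stays show a bond order of 1.26 for C4-N3, a bond order of 1.29 for C2-N9 and a bond order of 1.54 for N9-N3. On the nitrogen pair that leaves we read a bond order of 2.34 for N1-N7. Counted as progress along the way, C4-N1 has made 45% of its change in bond order, and N7-C2 has made 44% of its change in bond order. C4-N1 and N7-C2 are about equally far along at the transition state. Across the pair, the two breaking bonds have made 45% of their change in bond order on average at the transition state. The blind forecast that the transition state would be early does not hold: this is a central transition state.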